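The ring of atoms in which the bonds change has six members at the saddle point, and the reaction as drawn carries the labels of all but the hydrogen: `CS[C:4](=[S:5])[O:9][CH2:7][CH2:1]c1ncco1>>CS[C:4]([SH:5])=[O:9].c1coc([CH:1]=[CH2:7])n1`.

As drawn, from left to right, this step is a Chugaev elimination.

What is the starting molecule? It is a xanthate ester. C4 is its thiocarbonyl carbon, and it bears the double-bonded S5, a methylsulfanyl group and O9. O9 is joined to the methylene carbon C7, and C7 is joined to C1, a further methylene carbon. One of the two hydrogens on C1 is the named H1.

What else sits at the reacting atoms? C1 bears an oxazole ring, a ring of five atoms with one nitrogen and one oxygen, and C1 is attached to the ring carbon that lies between those two atoms. C7 bears two hydrogens beside its bonds to C1 and O9. The methylsulfanyl group on C4 carries no label and stands on both sides of the reaction.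

Which bonds break, and which one forms? Two bonds break: H1-C1 and C7-O9. One bond forms: H1-S5. H1 thus passes from carbon to sulfur, and O9 parts from the ethylene unit.

Which bonds change their order? C1-C7 rises to a double bond. O9-C4 rises to a double bond. C4-S5 drops to a single bond.

What is new in the products? One product has a carbonyl group at C4, and S5 now bears the former H1. The other is a vinyl oxazole, with a new alkene between C1 and C7 attached to the same ring carbon.

Counted from the reactant at its lowest located minimum; in this class one molecule passes through the saddle point; all at B3LYP-D3(BJ)/def2-SVP, geometries and harmonic frequencies too, as an ideal gas at 298.15 K and 1 atm.

From electronic to Gibbs free energy a barrier adds three changes: zero-point energy, thermal enthalpy, and entropy times minus the temperature.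

This reaction's barrier: 39.5 kcal/mol in electronic energy, 33.4 kcal/mol in free energy; the correction is -6.1 kcal/mol.

The entropy term alone comes to -1.0 kcal/mol: a single molecule keeps its translation and nearly all its rotation on the way to the saddle point.

Four in five of 109 counted reactions of the class show a correction from -5.9 kcal/mol to -3.2 kcal/mol, median -4.8 kcal/mol; here it lies under that range.

A margin of 1.6 kcal/mol around the electronic barrier less 4.8 kcal/mol took in at least four in five of these reactions: keep it for a further reaction.

For this reaction the median correction gives 34.7 kcal/mol, the computed barrier 33.4 kcal/mol: a gap of 1.3 kcal/mol, inside the margin; the margin is the longer of that range's two sides from the median, so a reaction beyond the end nearer the median can still lie inside it.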